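Take two drawings and count every atom in them: `N1[C@@H:13]2[CH:1]=[CH:9][CH2:3][C@H:8]12>>N1[CH:13]=[CH:1][CH:9]=[CH:3][CH2:8]1`, the first reaction, and `[H]/N=C(\N)[N@@H+:12]([O-:2])[CH3:7]>>[H]/N=C(\N)[NH:12][O:2][CH3:7]`, the second reaction. Which of the two has the higher barrier, the opening of a fused aziridine into a six-membered ring with a hydrogen shift, or the shift of a methyl group from nitrogen to oxygen, and how does the gap between them look in electronic energy and in free energy?

Begin at the left of the first arrow, and accept only what the drawing backs up. The reactant is bicyclic, with six ring atoms: one nitrogen, which carries its own hydrogen, and five carbons. The carbons run round a five-membered ring in the order C13, C1, C9, C3, C8 and back to C13. The nitrogen is bonded to C13 and to C8, and those two carbons are bonded to each other, so a three-membered ring shares that edge with the five-membered one: an aziridine fused to a cyclopentene. The one double bond of the molecule lies between C1 and C9. No substituent other than hydrogen appears anywhere. Count the hydrogens for yourself: one on the nitrogen, one each on C13, C1, C9 and C8, and two on C3, of which H3 is the one that moves. That comes to seven.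

Now the right of that arrow. The product is a single six-membered ring, a dihydropyridine, with the nitrogen and the same five carbons in it. Its atoms run nitrogen, C13, C1, C9, C3, C8 and back to the nitrogen. Three things have to happen to get there, and the labels say which. C13-C8 breaks: the shared edge is gone, the three-membered ring opens, and the nitrogen now stands between C13 and C8 in the one remaining ring. C3-H3 breaks and C8-H3 forms, which carries H3 from C3 onto its neighbour C8. The double bond shifts along the chain: C3-C9 rises to a double bond, C9-C1 drops to a single bond, and C1-C13 rises to a double bond. At the transition state the reacting atoms form a ring of six atoms. What is new at the end? Two double bonds where there was one, lying on either side of C9-C1, and a methylene group at C8, where the reactant had it at C3. The nitrogen still holds its hydrogen, and the count of bonds to hydrogen is still seven.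

The second arrow starts from something else entirely. Its reactant has no ring. A central carbon carries an imine nitrogen with one hydrogen, an amino group and the nitrogen N12; that is a guanidine core. N12 has four neighbours: the central carbon, a hydrogen, the methyl carbon C7 and the oxygen O2. The drawing puts a formal plus on N12 and a formal minus on O2, so the molecule is neutral overall. Its hydrogens: one on the imine nitrogen, two on the amino group, one on N12, three on C7, seven again. Two bonds change, and only two. C7-N12 breaks and C7-O2 forms: the methyl group goes from N12 to O2, the atom right next to it. N12 and O2 stay bonded to each other, N12 keeps its hydrogen, and the central carbon with its two other nitrogens is untouched. At the end the chain reads central carbon, N12, O2, C7, a methoxy group on nitrogen, and both formal charges are gone. All seven bonds to hydrogen are still there.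

Lay the two side by side. In each drawing a group moves between two bonded atoms, a hydrogen in the first reaction and a methyl group in the second reaction. Each molecule holds six atoms other than hydrogen, and each holds seven bonds to hydrogen on both sides of its arrow. Neither arrow sheds a fragment. The likeness has its limits. The first reaction rebuilds a ring system, with one bond forming, two breaking and three changing order; the second reaction touches no ring, with one bond forming and one breaking. The first reaction has formal charges nowhere, while the second reaction starts with two and ends with none. Oxygen appears only in the second reaction. The nitrogen of the first reaction stays in a ring from start to finish, and the nitrogens of the second reaction stay in an open chain.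

Check the pair atom by atom at the changing bonds: in the first reaction a hydrogen is among the atoms whose bonds form or break, in the second reaction none is; both start from one molecule and end as one; the two are paired because their electronic barriers lie within 5.0 kcal/mol, their heavy atoms within three, they share no molecule and are not of one class. All barriers here stand at ωB97M-V/def2-TZVP on geometries from B3LYP-D3(BJ)/def2-SVP in the gas phase; each barrier is counted from the minimum at the reactant end of the path. Temperature 298.15 K; zero-point and thermal terms from a frequency calculation at B3LYP-D3(BJ)/def2-SVP. The first reaction's barrier in kcal/mol: electronic energy 59.3; with zero-point energy 55.4; enthalpy 55.6; free energy (harmonic, 1 atm) 55.2; free energy (low modes after Grimme, 1 M) 55.2. The second reaction's barrier in kcal/mol: electronic energy 61.5; with zero-point energy 59.5; enthalpy 59.6; free energy (harmonic, 1 atm) 59.3; free energy (low modes after Grimme, 1 M) 59.2.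

Look again at the two arrows: each has one species on its left and one on its right. From 1 atm to 1 M neither free-energy barrier moves: in each reaction one species becomes one saddle point. What is left of the last step once the standard state is set aside, 0.0 in the first reaction and -0.1 kcal/mol in the second, is the low modes' treatment after Grimme.

The second reaction's barrier is the higher in both: by 2.2 kcal/mol in electronic energy and by 4.0 kcal/mol in free energy (low modes after Grimme, 1 M), a gap wider by 1.8 kcal/mol. Zero-point energy gives -1.9, the step to enthalpy +0.1, the step to free energy -0.1 and the last step +0.1 kcal/mol to the first reaction's barrier less the second's: in sum -1.8 kcal/mol, from -2.2 kcal/mol in electronic energy to -4.0 kcal/mol in free energy (low modes after Grimme, 1 M); a plus raises the first reaction's barrier against the second's. The largest of the four parts is that of zero-point energy; in 74 of every 100 pairs of this kind (a hydrogen at the changing bonds in one reaction alone; both from one molecule to one) drawn as this one is, computed alike, in which one step leads at all, the same step leads. Adding zero-point energy moves the first reaction's barrier by -3.9 and the second reaction's by -2.0 kcal/mol: the first reaction's step is the lower by 1.9 kcal/mol.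

C3-H3 is one of the two bonds to hydrogen on the methylene carbon C3, the ring carbon between C9 and C8 in the five-membered ring of the reactant. In the calculation, the first reaction has seven modes above 2,500 cm-1 in the reactant and six at the saddle point; the second has seven and seven; in both the first count equals the number of bonds to hydrogen atoms; in the first reaction one bond to hydrogen breaks, C3-H3, and one such mode is missing at the saddle point; in the second reaction none breaks and none is missing. Bonds to hydrogen on one side, everything else on the other: the modes above 2,500 cm-1 move the first reaction's barrier by -4.3 and the second's by +0.6 kcal/mol: the first reaction's part is the lower by 4.9 kcal/mol; all other modes together move the first's by +0.4 and the second's by -2.6 kcal/mol. Our pair sets a hydrogen shift beside a methyl shift, and as in 79 of 100 pairs of this kind, the reaction with a hydrogen among the atoms whose bonds form or break has the lower zero-point step; this share is counted over all pairs of the kind, and asks only which zero-point step is the lower. In the first reaction one stretch of a bond to hydrogen, a mode above 2,500 cm-1, is there in the reactant and not at the saddle point: that of the bond that breaks; its zero-point energy comes off the barrier; of the 4.9 kcal/mol that the modes above 2,500 cm-1 put between the two zero-point steps, all other modes together take back 3.0 kcal/mol.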